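`C=[C:3](C)[C:6](=O)[NH:4]C(N)O`

The bonds to be made and broken, C3-H4, N4-H4 and C6-C3, all lie in this drawing: `C=[C:3](C)[C:6](=O)[NH:4]C(N)O>>NC(O)[N:4]=[C:6]=O.C=[CH:3]C`. The steps classed with this one are steps that start from one molecule, taken from two public data sets and computed anew; they share one pattern of bonds with it: a carbon-hydrogen bond forms, a carbon-carbon bond breaks, a hydrogen-nitrogen bond breaks and a carbon-nitrogen single bond becomes a double bond. Membership goes by the changing bonds and by which of them share an atom, not by what else the molecule bears; the largest member has 9 non-hydrogen atoms.

The starting material is a secondary amide. Its carbonyl carbon C6 bears the oxygen and has two single bonds, one to N4 and one to C3. C3 is an alkene carbon with no hydrogen of its own: it carries a methyl group and a double bond to a methylene end. N4 carries H4 and C6, and its remaining substituent is a carbon that bears an amino group, a hydroxy group and one hydrogen. One molecule gives two in this step. At the saddle point the reacting atoms C3, C6, N4 and H4 form a ring of four atoms. C6-C3 breaks, which parts the amide carbon from the alkene carbon. N4-H4 breaks, and C3-H4 forms, which leaves the former H4 on C3 in the place that C6 held. The hydrocarbon product is propene. N4-C6 rises to a double bond. C6 now bears two double bonds, one to N4 and one to its oxygen, and the other product is an isocyanate.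

Both barriers count from the minimum at the reactant end of the path, at B3LYP-D3(BJ)/def2-SVP, with geometries and harmonic frequencies of that level, as an ideal gas at 298.15 K and 1 atm; in this class one molecule passes through the saddle point. Zero-point energy, thermal enthalpy and entropy all change on the way up; the first two changes, and minus the temperature times the third, make the electronic barrier a free energy of activation. This step's barrier: 77.6 kcal/mol in electronic energy, 72.3 kcal/mol in free energy; the correction is -5.3 kcal/mol. The entropy term alone comes to -0.3 kcal/mol: a single molecule keeps its translation and nearly all its rotation on the way to the saddle point. -5.2 kcal/mol is the median correction over 163 of the class's steps, and -7.4 kcal/mol to -3.5 kcal/mol holds four in five of them; the step told here lies inside that range. A margin of 2.2 kcal/mol around the electronic barrier less 5.2 kcal/mol took in at least four in five of these steps: keep it for a further step. What the median correction gives here, 72.4 kcal/mol, misses the computed 72.3 kcal/mol by 0.1 kcal/mol: inside the margin.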